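`C[C:2](C)=[N+:5]=[N-:7].CN(C)C(=O)[C:4]#[N:9]`

I start with the ring of five atoms in which the bonds change: C2, N5, N7, N9 and C4. Here is the step as drawn: `C[C:2](C)=[N+:5]=[N-:7].CN(C)C(=O)[C:4]#[N:9]>>CN(C)C(=O)[C:4]1=[N:9][N:7]=[N:5][C:2]1(C)C`. The step drawn here, read from left to right, is a 1,3-dipolar cycloaddition of a diazo compound to a cyano group. Partner A is `C[C:2](C)=[N+:5]=[N-:7]`, which bears C2, N5 and N7, and partner B is `CN(C)C(=O)[C:4]#[N:9]`, which bears C4 and N9.

Two bonds form, C2-C4 and N7-N9. I read the rest off the drawing. C2-N5 is drawn double on the left and single on the right. C4-N9 is drawn triple on the left and double on the right. N5-N7 is drawn double on both sides. In the product N9 is bonded to N7, N5 is bonded to C2, and C2 is bonded to C4, so the ring is closed. C2 carries two methyl groups. C4 carries the dimethylamide group through its carbonyl carbon. N5 bears the formal plus charge and N7 the formal minus charge.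

My questions are now clear. Do both new bonds grow in one go, or does an intermediate come between them? Which of them leads? Which partner gives electrons? What does it cost to bend each partner into shape?

I go to the saddle point. The calculation finds one with a single imaginary frequency of 290i cm-1. The optimised structure has C2-C4 at 2.07 Å and N7-N9 at 2.37 Å at the transition state. In the product I find a C2-C4 distance of 1.51 Å at the product end of the path and an N7-N9 distance of 1.46 Å.

How far has each bond come? Charges are IAO charges and bond orders are Wiberg bond orders in the IAO basis, at B3LYP-D3(BJ)/def2-SVP. The bond order of N7-N9 at the transition state, 0.22, is smaller than that of C2-C4, 0.39. C2-C4 has made 40% of its change in bond order at the transition state, and N7-N9 has made 22% of its change in bond order. The two bonds I marked on the drawing stand at a bond order of 1.18 for C2-N5 and a bond order of 2.48 for C4-N9. The bond drawn double on both sides stands at a bond order of 2.39 for N5-N7. Along the path C2-C4 changes before N7-N9. Along the path the bonds change in one stage, and the saddle point is early.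

Now the electrons. Which way do they flow? Partner A has given up 0.27 e of charge at the transition state, and partner B has taken up 0.27 e of charge at the transition state. I check the two ends of the second new bond. N7 starts with -0.21 e on N7 at the reactant end of the path and reaches -0.02 e on N7 at the transition state. N9 starts with -0.19 e on N9 at the reactant end of the path and reaches -0.31 e on N9 at the transition state. For the frontier orbitals, the gap from the HOMO of partner A to the LUMO of partner B at B3LYP-D3(BJ)/def2-SVP, 3.9 eV, is smaller than the gap from the HOMO of partner B to the LUMO of partner A at B3LYP-D3(BJ)/def2-SVP, 6.4 eV.

Energies come next. The level is ωB97M-V/def2-TZVP//B3LYP-D3(BJ)/def2-SVP in the gas phase, the energies are given in electronic energy and a barrier is counted from the complex of the two partners, unless something else is named. What does the bending cost? The electronic distortion energy of partner A at B3LYP-D3(BJ)/def2-SVP in the gas phase, 16.4 kcal/mol, and that of partner B, 15.5 kcal/mol, are about the same. Against that stands an electronic interaction energy of -25.6 kcal/mol between the two distorted partners at the transition state at B3LYP-D3(BJ)/def2-SVP in the gas phase.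

How high is the climb? The calculation gives a barrier of 17.6 kcal/mol at ωB97M-V/def2-TZVP//B3LYP-D3(BJ)/def2-SVP in the gas phase, in electronic energy, above the complex of the two partners.

Where does the step end? The path closes the ring with a reaction energy of -14.8 kcal/mol at ωB97M-V/def2-TZVP//B3LYP-D3(BJ)/def2-SVP in the gas phase, in electronic energy, between the minima at the two ends of the path.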